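`C[c:6]1nc[cH:3][n:1][n:4]1.Br[C:8]#[CH:2]`

A methyl group on C6, a hydrogen on C3, a bromine on C8 and a hydrogen on C2 are what the reacting carbons carry in `C[c:6]1nc[cH:3][n:1][n:4]1.Br[C:8]#[CH:2]>>C[c:6]1nc[cH:3][c:8](Br)[cH:2]1.[N:1]#[N:4]`. As drawn, from left to right, this step is a Diels-Alder reaction of a triazine or pyridazine with an alkyne in which dinitrogen leaves in the same kinetic step. From the saddle point the path followed at this level leads down to the aromatic ring and dinitrogen and passes the bicyclic adduct's geometry without stopping at a minimum. The two reactants are `C[c:6]1nc[cH:3][n:1][n:4]1`, a six-membered ring of three nitrogen and three carbon atoms, and the alkyne `[CH:2]#[C:8]Br`. C6 and C3 stand across the ring from each other. C6 is bonded to N4 and to the third ring nitrogen, C3 to N1 and to the remaining ring carbon, and N1 and N4 are bonded to each other. Two bonds form, C6-C2 and C3-C8, and two bonds break, C6-N4 and N1-C3. N1 and N4 leave as `N#N`, joined by a triple bond. The triple bond C2-C8 becomes a bond of the new ring in `C[c:6]1[cH:2][c:8](Br)[cH:3]cn1`, which has one nitrogen among its six atoms. In that ring, C2 lies between the carbon with the methyl group and the carbon with the bromine. The geometries are those optimised in the gas phase, and a solvent model enters by single-point energies on them; barriers are heights above the separated molecules; the level is B3LYP-D3(BJ)/def2-SVP throughout, and the kind of energy is electronic. This step has a barrier of 21.6 kcal/mol in a conductor-like polarizable continuum model of acetonitrile and one of 21.9 kcal/mol in the SMD (solvation model based on density) continuum model of acetonitrile, a shift of +0.3 kcal/mol with the change of model. Across the 208 steps counted in this class, the shifts centre on a median of +0.9 kcal/mol, with eight of ten inside +0.4 kcal/mol to +1.4 kcal/mol; this step is one of the counted; it lies below that span. Turning to a further step of this class, to get the barrier in the SMD model of acetonitrile, add 0.9 kcal/mol to the one in the conductor-like model of acetonitrile, plus or minus 0.5 kcal/mol, the span's greatest distance from the median; that margin is on the change of model alone; at 0.5 kcal/mol the margin is over half of the median's 0.9 kcal/mol: the rule says which way the barrier shifts rather than how far. Worked through for this step, 21.6 kcal/mol plus 0.9 kcal/mol equals 22.5 kcal/mol, while the SMD model of acetonitrile gives 21.9 kcal/mol; the gap, 0.6 kcal/mol, lies outside the margin; the barrier in the conductor-like model of acetonitrile, left as it is, lies 0.3 kcal/mol from the value computed in the SMD model of acetonitrile: nearer than the rule's estimate.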